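Bonds to make and break, with labels from the drawing `COC(OC)C(C)(C)[c:9]1[n:6][s:2][c:5](=O)[o:7]1>>COC(OC)C(C)(C)[C:9]#[N+:6][S-:2].O=[C:5]=[O:7]`: C9-O7 and S2-C5 break, and no bond joins a new pair of atoms.

The step drawn here, read from left to right, is a loss of carbon dioxide from a 1,3,4-oxathiazol-2-one to a nitrile sulfide.

The reactant `COC(OC)C(C)(C)[c:9]1[n:6][s:2][c:5](=O)[o:7]1` is a five-membered ring with an exocyclic carbonyl oxygen. Going round it, C9 is bonded to N6, N6 to S2, S2 to C5, C5 to O7, and O7 back to C9. C5 is the carbonyl carbon, flanked in the ring by S2 and O7. C9 carries the ring's one substituent: a carbon with two methyl groups, bonded in turn to a carbon with two methoxy groups and one hydrogen.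

The right side has two separate molecules. The first, `COC(OC)C(C)(C)[C:9]#[N+:6][S-:2]`, is an open chain ending in S2. C9-N6 is drawn there as a triple bond, N6 has a formal positive charge, and S2 has a formal negative charge and one bond, to N6. The second, `O=[C:5]=[O:7]`, is carbon dioxide, made up of C5, O7 and the old carbonyl oxygen. C5-O7 rises to a double bond, which gives C5 two double bonds to oxygen.

All energies are electronic energies in the gas phase; by reaction energy is meant the difference between the separate, relaxed molecules of the two sides; only the level of the energy changes: the geometries are those of B3LYP-D3(BJ)/def2-SVP. This step's reaction energy is 15.2 kcal/mol at B3LYP-D3(BJ)/def2-SVP and 21.3 kcal/mol at ωB97M-V/def2-TZVP: the reaction energy shifts by +6.1 kcal/mol. Within the class, over 261 counted steps, shifts run from +6.1 kcal/mol to +9.0 kcal/mol in eight cases of ten, with a median of +7.5 kcal/mol; among those counted, this step lies at the lower end of that span. Given a further step of the class, the estimate of the reaction energy at ωB97M-V/def2-TZVP is the value at B3LYP-D3(BJ)/def2-SVP plus 7.5 kcal/mol, allowing 1.5 kcal/mol, as far as that span reaches from the median; it is the shift's spread that the margin measures: how near either level comes to the true value is another matter. For this step the rule yields 15.2 kcal/mol plus 7.5 kcal/mol, that is 22.7 kcal/mol; the value computed at ωB97M-V/def2-TZVP is 21.3 kcal/mol, 1.4 kcal/mol away, inside the margin.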